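`Br[C:5]([CH:9]=[CH2:2])=[CH2:7].O=C1OC[CH:4]=[CH:1]1`

Six carbons make up the ring in which the bonds change: C2, C9, C5 and C7 of the bromodiene `[CH2:2]=[CH:9][C:5](=[CH2:7])Br`, and C4 and C1 of the unsaturated lactone `O=C1[CH:1]=[CH:4]CO1`. C2-C1 forms and C7-C4 forms, which closes a cyclohexene onto the lactone and leaves the product `O=C1OC[C@H:4]2[CH2:7][C:5](Br)=[CH:9][CH2:2][C@@H:1]12`. Within the diene, C2-C9 drops to a single bond, C5-C7 drops to a single bond, and C9-C5 rises to a double bond that carries the bromine on C5. In the lactone, C1-C4 drops to a single bond. The transition state is the endo one.

How high is the climb to that saddle point? And how far does the answer depend on which energy is quoted, and on where the count starts?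

A convention comes before any number: the level is ωB97M-V/def2-TZVP//B3LYP-D3(BJ)/def2-SVP in the gas phase and the energies are given in electronic energy, unless something else is named; a barrier is counted from the separated molecules. On those terms the calculation finds a barrier of 19.7 kcal/mol in electronic energy above the separated molecules at ωB97M-V/def2-TZVP//B3LYP-D3(BJ)/def2-SVP in the gas phase.

Now the kind of energy, taken in turn. With the vibrations of the resting molecules included, the same saddle point has a barrier of 21.5 kcal/mol in electronic energy with zero-point energy above the separated molecules at ωB97M-V/def2-TZVP//B3LYP-D3(BJ)/def2-SVP in the gas phase. The enthalpy of activation is the heat content of the transition state minus that of the starting materials at the chosen temperature. Here it comes out as a barrier of 20.7 kcal/mol in enthalpy above the separated molecules at ωB97M-V/def2-TZVP//B3LYP-D3(BJ)/def2-SVP in the gas phase. Then comes the free energy, where the computed value is a barrier of 34.8 kcal/mol in free energy (harmonic, 1 atm) above the separated molecules at ωB97M-V/def2-TZVP//B3LYP-D3(BJ)/def2-SVP in the gas phase. With the softest vibrations handled differently, the result is a barrier of 35.3 kcal/mol in free energy (low modes after Grimme, 1 atm) above the separated molecules at ωB97M-V/def2-TZVP//B3LYP-D3(BJ)/def2-SVP in the gas phase. Changing the standard state of that last quantity leaves a barrier of 33.4 kcal/mol in free energy (low modes after Grimme, 1 M) above the separated molecules at ωB97M-V/def2-TZVP//B3LYP-D3(BJ)/def2-SVP in the gas phase.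

What remains is the starting point. The two partners can meet in a complex ahead of the saddle point, and the count can begin there. Back in the bare energy, the optimised structures give a barrier of 22.7 kcal/mol in electronic energy above the complex of the two partners at ωB97M-V/def2-TZVP//B3LYP-D3(BJ)/def2-SVP in the gas phase. In free energy this second zero gives a barrier of 27.2 kcal/mol in free energy (harmonic, 1 atm) above the complex of the two partners at ωB97M-V/def2-TZVP//B3LYP-D3(BJ)/def2-SVP in the gas phase.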